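`CC(C)(C)[C:3]#[N+:4][N-:5][C:8](C)=[C:7](C)[CH3:9]`

Notes to self, reading the drawing. C3 carries a tert-butyl group and is otherwise bonded only to N4. At the far end of the chain, C8 carries a methyl group, and C7 carries a methyl group of its own beside C9, a methyl carbon that holds H9.

The step as drawn: `CC(C)(C)[C:3]#[N+:4][N-:5][C:8](C)=[C:7](C)[CH3:9]>>CC(C)(C)/[CH:3]=[N:4]/[N:5]=[C:8](/C)[C:7](C)=[CH2:9]`.

As drawn, from left to right, this step is a [1,6] shift of hydrogen from a methyl group, cis to the dipole on the far carbon of the vinyl group, to the nitrile carbon of an N-vinyl nitrile imine, giving an azine.

This shift is one of two rival steps of this nitrile imine, and this calculation does not show it to beat the other, ring closure to a 4H-pyrazole.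

Left side: the chain runs C3, N4, N5, C8, with a triple bond between C3 and N4, a formal plus on N4 and a formal minus on N5, and C8 is doubly bonded to C7. Right side: the product carries no formal charges. H9 passes from C9 to C3, which forms H9-C3 and breaks H9-C9, and C3 ends up holding the former H9 beside its tert-butyl group. N4-C3 is a double bond on this side, where the left side has a triple bond. C8-N5 rises to a double bond, C9-C7 rises to a double bond, and C7-C8 drops to a single bond. C9 is a methylene end in the product.

The energies are electronic, in the gas phase; each reaction energy is taken between the reactant and the product, each at its lowest located minimum; one set of geometries, optimised at B3LYP-D3(BJ)/def2-SVP, serves both levels.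

From M06-2X/def2-TZVP to ωB97M-V/def2-TZVP this step's reaction energy goes from -24.1 kcal/mol to -27.9 kcal/mol: the reaction energy shifts by -3.8 kcal/mol.

Over 99 counted steps of this class, the same change of level shifts the reaction energy by -3.7 kcal/mol in the median, by -5.1 kcal/mol to -2.9 kcal/mol in eight of ten; among those counted, this step lies inside that span.

For a further step in this class, the reaction energy at ωB97M-V/def2-TZVP is estimated as the one at M06-2X/def2-TZVP less 3.7 kcal/mol, allowing 1.4 kcal/mol, as far as that span reaches from the median; the margin is on the shift between the two levels alone, not on how accurate either level is.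

Applied to this step, the rule turns -24.1 kcal/mol into -27.8 kcal/mol (less 3.7 kcal/mol), where ωB97M-V/def2-TZVP gives -27.9 kcal/mol, 0.1 kcal/mol away, inside the margin; taken over unchanged, the value at M06-2X/def2-TZVP would lie 3.8 kcal/mol from the one at ωB97M-V/def2-TZVP.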